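What does it cost the aryl radical centre to reach the terminal carbon of its own allyl group? The step as drawn is `C(/c1ccc(O)cc1)=C\C(=O)c1c(OC[CH:3]=[CH2:8])[c:2]c(c(c1O)C(=O)/C=C/c1ccc(cc1)O)OC>>c1c(ccc(c1)O)/C=C/C(=O)c1c(O)c(c2OC[CH:3][CH2:8][c:2]2c1OC)C(/C=C/c1ccc(cc1)O)=O`. This is a six-membered ring closure by an aryl radical on an allyl group.

One bond forms as drawn: C8-C2, between the terminal alkene carbon C8 and the ring carbon C2. As drawn, none breaks. C8-C3 becomes single, and in the product C3 carries the unpaired electron. C2 bears no hydrogen as drawn. Its ring neighbours are the carbon bearing the methoxy group and the carbon bearing the allyl oxygen. That oxygen and a methylene carbon link this second neighbour to C3, and the new ring of the product holds both of them. The remaining ring positions carry two unsaturated ketone side chains and a hydroxyl group.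

What lengths do the two changing bonds have at the transition state? The alkene carbons show C8-C3 at 1.32 Å at the reactant end. The two carbons that must bond show C8-C2 measuring 2.28 Å at the saddle, with C8-C3 at 1.35 Å at the saddle point. The closed ring has C8-C2 of length 1.51 Å at the path's product end, with C8-C3 at 1.48 Å in the path's last minimum.

How high, then, is the barrier? For the energies, barriers count from the path's first minimum, as gas-phase electronic energy. OrbMol v2 (a neural network potential) gave both geometries and energies. The calculation yields an 8.4 kcal/mol barrier for this closure. And where does the step end? The closure comes out with a -36.0 kcal/mol reaction energy, from start to end of the path. A single starting conformer underlies the barrier. The potential imitates ωB97M-V in def2-TZVPD.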